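The question is what barrier this step has and how the number differs from one level of theory to another.

In `CC[B:6](CC)[C@@H:3]1[CH:9]=[CH:4][CH:5]=[C:7]1C(F)F>>CC[B:6](CC)[C:7]1(C(F)F)[CH:3]=[CH:9][CH:4]=[CH:5]1` the bond to be made is B6-C7 and the bond to be broken is B6-C3. The boron atom B6 carries two ethyl groups and starts on C3, the ring carbon that also bears a hydrogen. C7, the ring neighbour of C3, bears the difluoromethyl group. Both carbons belong to the five-membered ring, and the boron ends on C7, which then holds boron and the difluoromethyl group and has no ring double bond. Inside the ring, C3-C9 rises to a double bond and C5-C4 rises to a double bond, while C7-C5 drops to a single bond and C4-C9 drops to a single bond. As drawn, from left to right, this step is a [1,5]-sigmatropic shift of a boryl group around a cyclopentadiene ring.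

The saddle point between these two structures and the minima on both sides were optimised at B3LYP-D3(BJ)/def2-SVP in the gas phase. Every other level named below is a single point on those geometries. Three questions stay open. How high does the saddle point stand above the reactant at each level? What energy separates the two minima at each level? And what shift does each other level bring against the level of the geometry?

For what comes now, unless the sentence names something else, read every energy as electronic energy at B3LYP-D3(BJ)/def2-SVP in the gas phase and every barrier as measured from the reactant at its lowest located minimum. The calculation finds a barrier of 9.0 kcal/mol above the reactant at its lowest located minimum, in electronic energy at B3LYP-D3(BJ)/def2-SVP in the gas phase. Taking the other levels one functional after another, the first single point gives a barrier of 10.2 kcal/mol above the reactant at its lowest located minimum, in electronic energy at B3LYP/6-31G(d)//B3LYP-D3(BJ)/def2-SVP in the gas phase. Next stands a barrier of 5.7 kcal/mol above the reactant at its lowest located minimum, in electronic energy at PBE0-D3(BJ)/def2-SVP//B3LYP-D3(BJ)/def2-SVP in the gas phase. The last single point yields a barrier of 6.0 kcal/mol above the reactant at its lowest located minimum, in electronic energy at M06-2X/def2-TZVP//B3LYP-D3(BJ)/def2-SVP in the gas phase.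

Now the two minima. The optimised structures give a reaction energy that comes to 3.7 kcal/mol between the reactant and the product, each at its lowest located minimum, in electronic energy at B3LYP-D3(BJ)/def2-SVP in the gas phase. In the same order as before, the first single point shows a reaction energy that comes to 4.5 kcal/mol between the reactant and the product, each at its lowest located minimum, in electronic energy at B3LYP/6-31G(d)//B3LYP-D3(BJ)/def2-SVP in the gas phase. Then comes a reaction energy that comes to 3.3 kcal/mol between the reactant and the product, each at its lowest located minimum, in electronic energy at PBE0-D3(BJ)/def2-SVP//B3LYP-D3(BJ)/def2-SVP in the gas phase. The last single point yields a reaction energy that comes to 2.5 kcal/mol between the reactant and the product, each at its lowest located minimum, in electronic energy at M06-2X/def2-TZVP//B3LYP-D3(BJ)/def2-SVP in the gas phase.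

What remains is the shift of the barrier against the level of the geometry, taken in the same order of levels. For the first single point, going from B3LYP-D3(BJ)/def2-SVP to B3LYP/6-31G(d)//B3LYP-D3(BJ)/def2-SVP, in electronic energy in the gas phase, raises the barrier, counted from the reactant at its lowest located minimum, by 1.2 kcal/mol. Next, going from B3LYP-D3(BJ)/def2-SVP to PBE0-D3(BJ)/def2-SVP//B3LYP-D3(BJ)/def2-SVP, in electronic energy in the gas phase, lowers the barrier, counted from the reactant at its lowest located minimum, by 3.3 kcal/mol. Finally, going from B3LYP-D3(BJ)/def2-SVP to M06-2X/def2-TZVP//B3LYP-D3(BJ)/def2-SVP, in electronic energy in the gas phase, lowers the barrier, counted from the reactant at its lowest located minimum, by 3.0 kcal/mol.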